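`C[S@:6](=O)c1ccoc1.Clc1ccc([C:9](=[O:2])[O:4][OH:1])cc1`

We have two bonds to make, S6-O1 and H1-O2, and two to break, O1-H1 and O1-O4, and we write them beside the full drawing: `C[S@:6](=O)c1ccoc1.Clc1ccc([C:9](=[O:2])[O:4][OH:1])cc1>>C[S@:6](=O)(c1ccoc1)=[O:1].Clc1ccc([C:9]([OH:2])=[O:4])cc1`. As drawn, from left to right, this step is an oxidation of a sulfoxide to a sulfone by a peracid.

Let us read the left side slowly. One partner is `C[S@:6](=O)c1ccoc1`: S6 carries a methyl group, one oxygen that stays untouched in the drawing, and a ring attached through one of its ring carbons. That ring has five atoms, one of them an oxygen. The other partner is `[O:2]=[C:9]([O:4][OH:1])c1ccc(Cl)cc1`, with a chlorine-bearing benzene ring attached to C9. C9 holds O2 by a double bond and O4 by a single bond; O4 is joined to O1, and O1 carries H1. On the right side, S6 holds O1 as a second oxygen in `C[S:6](=O)(=[O:1])c1ccoc1`, and the former H1 sits on O2 in `[O:4]=[C:9]([OH:2])c1ccc(Cl)cc1`. So O1 moves from O4 to S6, and H1 moves from O1 to O2. In the drawing, O4-C9 rises to a double bond and C9-O2 drops to a single bond.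

Now we walk the path from the left side to the right. What follows is electronic energy at B3LYP-D3(BJ)/def2-SVP in the gas phase wherever nothing else is named, with each barrier counted from the complex of the two partners. Bond orders are Wiberg bond orders in the IAO basis and charges are IAO charges.

We keep our eyes on O1 and on the atoms around it, S6, H1 and O4. At 3% of the stretch of the path in which the bonds change the electronic energy at B3LYP-D3(BJ)/def2-SVP in the gas phase is 10.0 kcal/mol above the complex of the two partners, with S6-O1 at 2.43 Å (bond order 0.08), H1-O2 at 1.74 Å (0.10), O1-H1 at 1.00 Å (0.74), O1-O4 at 1.47 Å (0.90).

Where does the transition state lie? The transition state comes at 37% of the stretch of the path in which the bonds change. How high does it stand? The climb comes out as a barrier of 15.9 kcal/mol in electronic energy above the complex of the two partners at B3LYP-D3(BJ)/def2-SVP in the gas phase. Right beside it we write a barrier of 23.4 kcal/mol in electronic energy above the complex of the two partners at ωB97M-V/def2-TZVP//B3LYP-D3(BJ)/def2-SVP in the gas phase.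

How far have the bonds come at that saddle point? Judged by how far the bond changes have come at the transition state, 23% on average (under 40% early, over 60% late), the transition state is early; the per cent of the stretch says where it lies on the way, which is another measure. Which has come further there, S6-O1 or O1-O4? O1-O4 is further along than S6-O1 at the transition state. And which of the two bonds being made? At the transition state, S6-O1 is further along than H1-O2.

Do the four bonds change together or one after the other? Along the path S6-O1 lags behind O1-O4, and along the path S6-O1 changes before O1-H1. Along the path O1-H1 and H1-O2 change together. At which point does each reach half of its change? O1-O4 reaches half of its change at 40% of the stretch of the path in which the bonds change, S6-O1 reaches half of its change at 58% of that stretch, and O1-H1 reaches half of its change at 88% of that stretch. The path has a single stage.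

Now H1 is the atom to watch, with O1 on the one hand and O2 on the other. At 99% of the stretch of the path in which the bonds change the electronic energy at B3LYP-D3(BJ)/def2-SVP in the gas phase is 27.9 kcal/mol below the complex of the two partners, with S6-O1 at 1.61 Å (bond order 1.00), H1-O2 at 1.05 Å (0.66), O1-H1 at 1.57 Å (0.18), O1-O4 at 2.31 Å (0.02). The point at 99% of that stretch is not the path's end: its energy stands 34.5 kcal/mol above the minimum at the product end of the path. The calculation finds a reaction energy in electronic energy between the minima at the two ends of the path at B3LYP-D3(BJ)/def2-SVP in the gas phase that comes to -62.4 kcal/mol. A basis as small as def2-SVP describes oxidised sulfur poorly. On the same geometries the more reliable ωB97M-V/def2-TZVP gives this step a reaction energy of -77.9 kcal/mol.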